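How high is the barrier in each of these molecules? I start from the drawings and take them one at a time. Behind both geometries and energies stands OrbMol v2 (a neural network potential). All of the molecules get the same treatment in these notes, with the same motion tracked in each. The step, each time, is the passage of two linked aromatic rings through one plane.

First, compound P: `c1(-c2ccc(C(F)(F)F)cc2O)[n:5][n:3]([c:9](n1)-[c:8]1c(ccc[cH:1]1)O)-[c:7]1[c:6](ccc[cH:4]1)Cl`. It is built on a triazole ring, with N3, N5 and C9 labelled, plus an unlabelled carbon and an unlabelled nitrogen. C9 carries a phenol ring through C9-C8, with the hydroxyl group on the carbon beside C8 and with C1 on the other side. The unlabelled ring carbon, bonded to N5, carries another phenol ring, with a hydroxyl group beside the link and a trifluoromethyl group across from the link. The chlorobenzene ring hangs from N3, and N3-C7 is the bond that turns. Around N3-C7 of compound P, N5 is bare, C9 bears an aryl ring, C4 bears a hydrogen and C6 bears a chlorine. Going through the plane brings C9 of compound P past C4 and N5 past C6. A turn about C9-C8 of compound P comes with the motion. At the top of the barrier the angle between the two ring planes of compound P comes to 10°; it is about 70° in the starting form and about 75° in the final form. At the top of the barrier, where C9 of compound P meets C4, C1···H4 is down to 2.26 Å.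

Next, compound Q: `c1(c[cH:17][c:15](-[c:14]2[c:10](-[c:12]3c(cc(Cl)cc3)Cl)nn([n:13]2)C(=O)NC2CCCCC2)[c:11](c1)Cl)Cl`. This is also a triazole, but its nitrogens sit in a row: N13, an unlabelled central nitrogen, and another unlabelled nitrogen. The central nitrogen carries a carbonyl group, and that carbonyl carries an amino group with a cyclohexyl ring. C10 and C14 are the ring carbons, and each carries a dichlorophenyl ring. The bond that turns here is C14-C15. Next to the axis of compound Q, C11 bears a chlorine, C17 bears a hydrogen, C10 bears an aryl ring and N13 is bare. At the top of the barrier C10 of compound Q faces C17 and N13 faces C11. The group joined through C10-C12 of compound Q turns as well. In the starting form the angle between the two ring planes of compound Q is about 50°, at the top of the barrier 6°, in the final form about 55°. Where C10 of compound Q passes C17, C12···H17 closes to 2.38 Å at the top of the barrier.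

Last, compound R: `C(#Cc1cc[c:24](-[c:25]2[n:23]([n:20]c(c2CC)C(NN2CCCCC2)=O)-[c:19]2[cH:22]cc(c[c:18]2Cl)Cl)s1)c1ccc(C(F)(F)F)cc1`. The central ring is now a pyrazole, with N20 and N23 bonded to each other. N23 carries a dichlorophenyl ring, and N23-C19 is the bond that turns. C25 carries a thiophene ring through C25-C24, and the carbon on the other side of the sulfur holds an alkyne leading to a trifluoromethylphenyl ring. The remaining ring carbons carry an ethyl group and a carbonyl whose amide nitrogen is bonded to the nitrogen of a piperidine ring. Of the four atoms beside the axis of compound R, N20 is bare, C25 bears an aryl ring, C22 bears a hydrogen and C18 bears a chlorine. In the flat form of compound R C25 lines up with C22, and N20 with C18. The group joined through C25-C24 of compound R turns as well. The twist about N23-C19 of compound R is about 75° in the starting form, 1° at the top of the barrier and about 75° in the final form. Where C25 of compound R passes C22, the nearest approach is C24···H22 at 2.21 Å. Each molecule has one located transition state here, and more may exist.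

How do the barriers rank? The scale is gas-phase electronic energy, from the starting form. The calculation finds a saddle point 4.4 kcal/mol above the start for compound Q and a 9.8 kcal/mol barrier for compound R. It also gives a saddle point 15.6 kcal/mol above the start for compound P. One starting conformer of each molecule was followed. The end of compound Q lies 1.7 kcal/mol above the start. End minus start of compound P is 0.5 kcal/mol, too little to call one the lower. The end minus the start of compound R is 0.5 kcal/mol, too little to call one the lower. The barriers rise in the order compound Q, compound R, compound P. A note to self on reading that order. These are different molecules, so a gap in barrier need not come from the axis alone. A last line for these notes. The potential was trained to match ωB97M-V/def2-TZVPD.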